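Can you walk me through `C[C:6](=[CH2:3])[CH-:9][N+:2]#[C:8]c1ccccc1>>C[C:6]1=[CH:9][N:2]=[C:8](c2ccccc2)[CH2:3]1`, from the open chain to the ring?

Gladly, and we begin with the bonds. One bond has to be made, C8-C3, and it joins the carbon that carries the phenyl group to the methylene end of the vinyl group. No bond has to break outright, yet the drawing changes along the chain. C6-C3 is double in `[CH2:3]=[C:6](C)[CH-:9][N+:2]#[C:8]c1ccccc1` and drops to a single bond in `C[C:6]1=[CH:9][N:2]=[C:8](c2ccccc2)[CH2:3]1`. C9-C6 is single on the left and rises to a double bond on the right. C8-N2 is drawn triple on the left and double on the right.

Now read the atoms one by one. C8 carries the phenyl group, C6 carries the methyl group, and C9 bears one hydrogen on both sides of the arrow. C3 starts as a methylene end with two hydrogens and keeps both as a ring member. The chain runs C3, C6, C9, N2, C8, and its two ends are the atoms that meet. In the reactant, N2 carries a formal positive charge and C9 a formal negative one; the product has no formal charges. The product holds a five-membered ring. Both sides of the arrow hold the same atoms: nothing leaves and nothing joins.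

The step drawn here, read from left to right, is a 1,5-electrocyclisation of a C-vinyl nitrile ylide.

With the structures in hand, we can follow the path, and two conventions come along. What follows is electronic energy at B3LYP-D3(BJ)/def2-SVP in the gas phase wherever nothing else is named, with each barrier counted from the minimum at the reactant end of the path. The bond orders are of Wiberg's kind, in the IAO basis.

The bond to watch is C8-C3, the new bond between the ends of the chain. 25% into the stretch of the path in which the bonds change, the electronic energy at B3LYP-D3(BJ)/def2-SVP in the gas phase stands at 11.0 kcal/mol above the minimum at the reactant end of the path; C8-C3 is 2.52 Å long (bond order 0.25).

Where does the transition state lie? 31% of the stretch of the path in which the bonds change lies before the transition state. How high is the barrier at that point? The calculation arrives at a barrier of 11.2 kcal/mol at B3LYP-D3(BJ)/def2-SVP in the gas phase, in electronic energy, above the minimum at the reactant end of the path. Right beside it stands a barrier of 9.5 kcal/mol at ωB97M-V/def2-TZVP//B3LYP-D3(BJ)/def2-SVP in the gas phase, in electronic energy, above the minimum at the reactant end of the path.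

How far has the bond change come at the transition state? Judged by how far the bond change has come at the transition state, 25% (under 40% early, over 60% late), the transition state is early; the per cent of the stretch says where it lies on the way, which is another measure. Along the path the bonds change in one stage.

And at what place on the path does the new bond reach the middle of its change? C8-C3 is half changed at 50% of the stretch of the path in which the bonds change.

Now return to C8-C3, and read its length and bond order again. 75% into the stretch of the path in which the bonds change, the electronic energy at B3LYP-D3(BJ)/def2-SVP in the gas phase stands at 8.5 kcal/mol below the minimum at the reactant end of the path; C8-C3 is 1.93 Å long (bond order 0.81). The path goes on beyond the point at 75% of that stretch: the energy there is still 35.5 kcal/mol above the minimum at the product end of the path. For the step as drawn, the calculation gives a -44.0 kcal/mol reaction energy at B3LYP-D3(BJ)/def2-SVP in the gas phase, in electronic energy, between the minima at the two ends of the path. This step's reaction energy is better taken from ωB97M-V/def2-TZVP, which on the same geometries gives -51.2 kcal/mol.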